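Question: how do the computed barriers of two reactions that share no molecule stand side by side when each is followed from the electronic energy to the free energy?

The first reaction is `C[O:8][C@@H:7](C)[CH2:9]O>>C[O+:8]=[C-:7]C.O[CH3:9]`. Its reactant `C[O:8][C@@H:7](C)[CH2:9]O` is an open-chain molecule with an ether group and an alcohol group. C7 is the stereocentre. It carries the hydrogen H7, a methyl group, the ether oxygen O8 and the methylene carbon C9. O8 holds a methyl group on its other side, and C9 holds the hydroxyl group. Read from left to right, C9-H7 forms, C7-H7 breaks and C7-C9 breaks. H7 is thus handed from C7 to C9 while the link between these two carbons is given up. O8-C7 rises to a double bond. Two fragments stand at the end. One is methanol, `O[CH3:9]`, in which C9 now holds the former H7 beside its hydroxyl group. The other is `C[O+:8]=[C-:7]C`, drawn with a positive formal charge on O8 and a negative one on C7, which keeps two neighbours, O8 and its methyl group. At the transition state three of the four named atoms, C7, H7 and C9, make up a ring, and O8 stands outside it.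

The second reaction is `N[C:4](=[O:1])[O:11][C:13](O)([OH:5])[CH3:15]>>N[C:4]([OH:1])([O:11][C:13](O)=[O:5])[CH3:15]`. Its reactant `N[C:4](=[O:1])[O:11][C:13](O)([OH:5])[CH3:15]` has two carbon centres joined through the oxygen O11. C4 is a carbonyl carbon: it bears an amino group, the doubly bonded oxygen O1 and O11. C13 has four single bonds, to O11, to the methyl carbon C15, to an unlabelled hydroxyl group and to O5, which carries the hydrogen H5. Here C15-C4 forms and O1-H5 forms, while C13-C15 breaks and O5-H5 breaks. The methyl group crosses from C13 to C4, and H5 crosses from O5 to O1. C13-O5 rises to a double bond, and C4-O1 drops to a single bond. In the product `N[C:4]([OH:1])([O:11][C:13](O)=[O:5])[CH3:15]` the roles of the two centres are exchanged: C13 is now the carbonyl carbon, and C4 has four single bonds, to the amino group, to the new hydroxyl group, to the methyl group and to O11. Six of the seven named atoms form a ring at the transition state, C4, O1, H5, O5, C13 and C15, and O11 stands outside it.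

Read off the drawings, the two have this in common: each starts from a single molecule, each gives up a carbon-carbon bond, each moves a hydrogen to a new partner, and each ends with a carbon-oxygen double bond that was not there at the start. They part in much else. The hydrogen travels from carbon to carbon in one case and from oxygen to oxygen in the other. A new carbon-carbon bond appears in the second reaction alone, nitrogen is present there alone, and formal charges are drawn in the first reaction's product alone. The rings at the two transition states have three and six members.

On the count of molecules and on the hydrogen, the first reaction turns one molecule into two, the second reaction one into one; in both a hydrogen is among the atoms whose bonds form or break.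

The level is ωB97M-V/def2-TZVP on geometries from B3LYP-D3(BJ)/def2-SVP in the gas phase throughout; each barrier is counted from the minimum at the reactant end of the path. Temperature 298.15 K; zero-point and thermal terms from the frequencies at B3LYP-D3(BJ)/def2-SVP. The first reaction's barrier in kcal/mol: electronic energy 83.7; with zero-point energy 78.8; enthalpy 79.0; free energy (harmonic, 1 atm) 78.9; free energy (low modes after Grimme, 1 M) 78.7. From electronic energy to free energy, the second reaction's barrier in kcal/mol reads 80.8, 78.3 (zero-point energy added), 78.0 (enthalpy), 78.9 (free energy, harmonic, 1 atm), 78.7 (free energy, low modes after Grimme, 1 M).

What does the zero-point energy do to each barrier? In the calculation, adding zero-point energy moves the first reaction's barrier by -4.9 kcal/mol and the second reaction's by -2.5 kcal/mol: the first reaction's step is the lower by 2.4 kcal/mol. Which of the steps from one kind of energy to the next is the largest in each reaction? By the computed values, the largest single step in size is the same in both reactions, zero-point energy: -4.9 kcal/mol in the first, -2.5 kcal/mol in the second. Next comes the step to the free energy: going from enthalpy to free energy (harmonic, 1 atm) moves the second reaction's barrier by +0.9 kcal/mol and the first reaction's by -0.1 kcal/mol: the second reaction's step is the higher by 1.0 kcal/mol. The final step changes the standard state. From 1 atm to 1 M neither free-energy barrier moves: in each reaction one species becomes one saddle point. Where do the two barriers stand at either end of the series? Followed from end to end, in electronic energy the first reaction's barrier is the higher by 2.9 kcal/mol; in free energy (low modes after Grimme, 1 M) the two are equal: the gap has closed. How does this pair sit among others of its kind? On the zero-point step, as in 73 of 100 pairs of this kind, the reaction whose molecule ends as more has the lower zero-point step.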